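Here are the two partners, with the reacting atoms labelled: `N#CC[N:9]=[N+:6]=[N-:5]` and `O=[N+]([O-])c1ccc([C:8]#[CH:3])cc1`. Which groups sit on those atoms? In the azide, N9 carries the cyanomethyl group, N6 stands in the middle, and N5 at the end carries no group at all. In the alkyne, C8 carries the ring with the nitro group in the para position, and C3 carries only a hydrogen. Each partner has one end with a group and one bare end.

How can the two join? One way is `N#CC[N:9]=[N+:6]=[N-:5].O=[N+]([O-])c1ccc([C:8]#[CH:3])cc1>>N#CC[n:9]1[n:6][n:5][c:8](-c2ccc([N+](=O)[O-])cc2)[cH:3]1`, where N9-C3 forms and N5-C8 forms. The other way is `N#CC[N:9]=[N+:6]=[N-:5].O=[N+]([O-])c1ccc([C:8]#[CH:3])cc1>>N#CC[n:9]1[n:6][n:5][cH:3][c:8]1-c1ccc([N+](=O)[O-])cc1`, where N9-C8 forms and N5-C3 forms. The same four atoms react in both, and N6 forms no new bond. The name of each path says where the substituted carbon lands: the substituted carbon at terminal nitrogen path gives `N#CCn1cc(-c2ccc([N+](=O)[O-])cc2)nn1`, and the substituted carbon at substituted nitrogen path gives `N#CCn1nncc1-c1ccc([N+](=O)[O-])cc1`. Each product holds a ring of five atoms, three nitrogens and two carbons.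

What would you expect from the structures alone? The forecaster reasoned that the nitro group would pull down the empty orbital of the alkyne. It thought that the filled orbital of the azide would pair with that empty orbital. The forecaster expected the larger lobe of the filled orbital on N9 and the larger lobe of the empty orbital on C3. Matching large lobe to large lobe should join N9 to C3. The forecaster argued that the cyanomethyl group and the aryl ring would be forced toward each other across a forming N9-C8 bond. The forecaster expected that the substituted carbon at terminal nitrogen path would have the lower barrier, and it guessed by how much.

From here on, energies are given in electronic energy at ωB97M-V/def2-TZVP//B3LYP-D3(BJ)/def2-SVP in the gas phase and a barrier is counted from the separated molecules, unless something else is named. The blind forecast that the substituted carbon at terminal nitrogen path would have the lower barrier does not hold: the barrier in electronic energy above the separated molecules at ωB97M-V/def2-TZVP//B3LYP-D3(BJ)/def2-SVP in the gas phase on the substituted carbon at substituted nitrogen path, 17.6 kcal/mol, is lower than that on the substituted carbon at terminal nitrogen path, 19.4 kcal/mol. As for the size of the gap, the blind forecast of 2.0 kcal/mol for the gap by which the substituted carbon at terminal nitrogen path would lie below the other, both barriers taken in electronic energy above the separated molecules at ωB97M-V/def2-TZVP//B3LYP-D3(BJ)/def2-SVP in the gas phase, came out 3.8 kcal/mol too large.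

Now go to the two transition states. For the next question, by bond order is meant the Wiberg bond order in the IAO basis, at B3LYP-D3(BJ)/def2-SVP. How far have the new bonds come? Start with one path: N9-C3 has made 23% of its change in bond order at the transition state of the substituted carbon at terminal nitrogen path, and N5-C8 has made 20% of its change in bond order. N9-C3 and N5-C8 are about equally far along at the transition state of the substituted carbon at terminal nitrogen path. Now turn to the other path: N9-C8 has made 19% of its change in bond order at the transition state of the substituted carbon at substituted nitrogen path, and N5-C3 has made 25% of its change in bond order. And where does each transition state stand along its path? The transition state is early in both paths.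

Which path comes out ahead? In the calculation, the substituted carbon at substituted nitrogen path is favoured over the substituted carbon at terminal nitrogen path, of the paths computed. Put a figure on it: the barrier in electronic energy above the separated molecules at ωB97M-V/def2-TZVP//B3LYP-D3(BJ)/def2-SVP in the gas phase of the substituted carbon at terminal nitrogen path lies 1.8 kcal/mol above that of the substituted carbon at substituted nitrogen path.

What do the forming bonds say about the two saddle points, set side by side? The two paths are about the same in the mean share of their change in bond order that the two forming bonds have made and the synchronicity, all at the transition state.

Now look at the far end of each path, the two products you saw drawn. The reaction energy in electronic energy between the separate, relaxed molecules of the two sides at ωB97M-V/def2-TZVP//B3LYP-D3(BJ)/def2-SVP in the gas phase on the substituted carbon at substituted nitrogen path, -72.2 kcal/mol, is higher than that on the substituted carbon at terminal nitrogen path, -74.4 kcal/mol.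

Last, place the two barriers side by side once more: the barrier in electronic energy above the separated molecules at B3LYP-D3(BJ)/def2-SVP in the gas phase on the substituted carbon at substituted nitrogen path, 11.7 kcal/mol, is lower than that on the substituted carbon at terminal nitrogen path, 13.9 kcal/mol.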